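Let us put on the board what the forecaster could see, and what it could see nothing of. It had the drawn structures, the list of bonds that change, the method and the question; no number of the calculation was in front of it. The reaction is `N[CH2:4][O:7][CH:8]=O>>N[CH:4]=[O:7].O=[CH2:8]`. We read the same drawing. In the reactant `N[CH2:4][O:7][CH:8]=O`, C4 carries the amino group, H4 and the oxygen O7, and O7 is bonded to the formyl carbon C8. On the product side stand two molecules, `N[CH:4]=[O:7]` and `O=[CH2:8]`. Between these pictures C8-H4 forms. C4-H4 breaks. C8-O7 breaks. C4-O7 rises to a double bond. The reacting atoms C4, H4, C8 and O7 make a ring of four atoms at the saddle point.

Now the reasoning from the structures alone. The forecaster reasoned that a hydrogen handed from C4 to C8 within so small a ring should be poorly aligned, so the barrier should be high. It thought that the amino group on C4 would feed its lone pair into the carbonyl group growing at C4, and that this would make H4 readier to leave as a hydride. The forecaster pictured C8 as an electrophilic carbon that would accept H4 while its bond to O7 loosens. These effects, it reasoned, should pull the barrier down from the value of an unactivated four-centre shift. For the geometry, the forecaster expected H4 to sit between C4 and C8 with C8-H4 stretched beyond a normal bond. It expected C8-O7 to be elongated but still partly intact. The forecaster judged that the transition state would be central.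

We turn to the saddle point itself. There the calculation gives C8-H4 at 1.36 Å and C4-H4 at 1.50 Å and C8-O7 at 1.64 Å at the transition state. For what we mean by bond orders and charges, the charges are IAO charges and the bond orders are of Wiberg's kind, in the IAO basis, at B3LYP-D3(BJ)/def2-SVP on the data set's geometries. On how far each bond has come: C8-H4 has made 51% of its change in bond order at the transition state, and C8-O7 has made 47% of its change in bond order. For the third bond, C4-H4 has made 62% of its change in bond order. As a single figure, on average the three forming and breaking bonds stand at 53% of their change in bond order. The calculation also gives a bond order of 1.14 for C4-O7. The hydrogen in the ring carries 0.01 e on H4, and its two carbon neighbours carry 0.25 e on C4 and 0.28 e on C8.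

Next we need the energies, and a convention for them: unless something else is named, an energy here is an electronic energy at B3LYP-D3/TZVP in the gas phase, and a barrier is counted from the reactant as the data set optimised it on its own. The energies are the RGD1 data set's own, at B3LYP-D3/TZVP; the set assigned the saddle point to this reaction with a trained classifier and reports no path followed from it at a DFT level; bond orders and charges are ours, at B3LYP-D3(BJ)/def2-SVP on the data set's geometries. For the climb the calculation gives a 62.8 kcal/mol barrier in electronic energy at B3LYP-D3/TZVP in the gas phase (above the reactant as the data set optimised it on its own). Between the two sides it gives a reaction energy of 15.3 kcal/mol in electronic energy at B3LYP-D3/TZVP in the gas phase (between the molecules of the two sides, each as the data set optimised it on its own). For the back reaction it gives a 47.5 kcal/mol reverse barrier in electronic energy at B3LYP-D3/TZVP in the gas phase (above the separate products, each as the data set optimised it on its own).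

Now we go through the guesses one by one. On the height of the climb: the blind forecast of 48.0 kcal/mol for the barrier in electronic energy at B3LYP-D3/TZVP in the gas phase (above the reactant as the data set optimised it on its own) came out 14.8 kcal/mol too low. On where the saddle point stands: the blind forecast that the transition state would be central holds: the transition state is central. On the new bond to hydrogen: the blind forecast of 1.40 Å for C8-H4 at the transition state came out 0.04 Å too long, which counts as a hit. On the carbon-oxygen bond of the ester: the forecast of 1.85 Å for C8-O7 came out 0.21 Å too long.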